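The reactant `[CH2:11]=[CH:4][CH2:9][O:7][c:8]1cc[c:1](CC)[cH:5][cH:3]1` is a benzene ring that carries two groups opposite each other. On C8 sits the ether oxygen O7, which is bonded through the methylene carbon C9 to the vinyl pair C4 and C11. On C1 sits an ethyl group. C3 is the ring carbon next to C8 and bears a hydrogen; C5 lies between C3 and C1. The ethyl group is therefore two ring bonds away from C3 and touches none of the atoms of the allyl chain.

Which bonds must change to reach `[CH2:9]=[CH:4][CH2:11][C@@H:3]1[CH:5]=[C:1](CC)C=C[C:8]1=[O:7]`? C3-C11 forms and O7-C9 breaks. In the drawn product C8-O7 rises to a double bond, and C9-C4 rises to a double bond as well. C4-C11 drops to a single bond. Six labelled atoms, C3, C8, O7, C9, C4 and C11, make up the ring of the transition state, which has the boat shape. The labelled reaction is `CC[c:1]1cc[c:8]([O:7][CH2:9][CH:4]=[CH2:11])[cH:3][cH:5]1>>CC[C:1]1=[CH:5][C@@H:3]([CH2:11][CH:4]=[CH2:9])[C:8](=[O:7])C=C1`.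

What would one expect from the structures alone? The forecaster reasoned that a pericyclic shift of this kind should pass through a single transition state, so that no intermediate would appear. It reasoned that the carbon-oxygen bond would be stretched considerably while the new carbon-carbon bond was still undeveloped, so the breaking should run ahead of the forming. The forecaster argued that the ring must give up its cyclic conjugation and that the dienone should be less stable than the ether, so the transition state was expected to lie past the midpoint. For the barrier the forecaster thought that the boat arrangement should cost extra over the chair through eclipsing and poorer overlap, and that the ethyl group would help only slightly.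

Before any value is quoted, two conventions. For the energies, barriers are counted from the minimum at the reactant end of the path; unless something else is named they are given in electronic energy, in the gas phase, at B3LYP-D3(BJ)/def2-SVP. For the bonds, the bond orders are of Wiberg's kind, in the IAO basis and the charges are IAO charges.

How many stages does the path have? The blind forecast that the path would run in one stage holds: the path has a single stage.

What do the two bonds at the ends of the allyl chain look like at the top of the path? There, 55% into the stretch of the path in which the bonds change, the electronic energy at B3LYP-D3(BJ)/def2-SVP in the gas phase stands at 37.3 kcal/mol above the minimum at the reactant end of the path; C3-C11 is 2.28 Å long (bond order 0.34), O7-C9 is 2.21 Å long (0.25). This is the saddle point itself: the transition state lies at 55% of the stretch of the path in which the bonds change.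

How is this position to be classed? On the location of the saddle point, the blind forecast that the transition state would be late does not hold: judged by how far the bond changes have come, the transition state is central.

Which of the two bonds changes sooner? O7-C9 is half changed at 36% of the stretch of the path in which the bonds change, whereas C3-C11 is half changed at 65% of that stretch. As to the sequence, the blind forecast that O7-C9 would change before C3-C11 along the path holds: along the path O7-C9 changes before C3-C11.

What remains of the ether link once the new carbon-carbon bond approaches its final length? Close to the product end, 96% into the stretch of the path in which the bonds change, the electronic energy at B3LYP-D3(BJ)/def2-SVP in the gas phase stands at 23.8 kcal/mol above the minimum at the reactant end of the path; C3-C11 is 1.70 Å long (bond order 0.85), O7-C9 is 2.55 Å long (0.03).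

How high is the climb? The path's own top corresponds to a barrier of 37.3 kcal/mol in electronic energy above the minimum at the reactant end of the path at B3LYP-D3(BJ)/def2-SVP in the gas phase. A single-point energy on the same geometries yields a barrier of 44.4 kcal/mol in electronic energy above the minimum at the reactant end of the path at ωB97M-V/def2-TZVP//B3LYP-D3(BJ)/def2-SVP in the gas phase. Regarding the height, the blind forecast of 37.0 kcal/mol for the barrier in electronic energy above the minimum at the reactant end of the path at B3LYP-D3(BJ)/def2-SVP in the gas phase came out 0.3 kcal/mol too low, which counts as a hit.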